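The forecaster had the drawn structures and the bonds that change in front of it, and it had none of the numbers of the calculation. What it could see was this step: `c1c(oc(-c2nn(c3[n:4]cncc23)Cc2ccccc2F)c1)CO.CNC(=O)[CH2:1][Cl:5]>>O=C([CH2:1][n+:4]1cncc2c1n(nc2-c1ccc(CO)o1)Cc1ccccc1F)NC.[Cl-:5]`.

The step is an SN2 attack on an alkyl halide by the ring nitrogen of a pyridine-type ring.

What do the structures show? The substrate is a fused bicycle of a five-membered and a six-membered ring. The five-membered ring bears a furan with a hydroxymethyl group, and one of its nitrogens carries a fluorobenzyl group. N4 is a ring nitrogen of the other ring. In the chloroacetamide, C1 carries Cl5 and is bonded to the amide carbonyl carbon. N4-C1 forms and C1-Cl5 breaks. The reactants are neutral, and the products are a ring cation and a chloride ion.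

What was the barrier thought to depend on? The forecaster reasoned that the separation of charge would have to be paid for within the pair. It thought that N4 would be a weak donor, with its lone pair held by the second ring nitrogen and the fused pyrazole. The amide carbonyl should activate C1 and bring the barrier below that of a simple alkyl chloride. The amide hydrogen might lean towards the departing chloride and offset part of the penalty. The forecaster concluded with a figure that balanced the poor nucleophile against the activated electrophile.

And the two changing bonds? The forecaster expected a late, charge-separated transition state, with a stretched C1-Cl5 and a fairly short N4-C1.

A neural network potential named OrbMol v2 gave both energies and geometries. For the energies, the scale is gas-phase free energy (298 K and 1 atm, low modes treated after Grimme), from the two partners' complex, unless said otherwise.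

How high does the barrier lie? The calculation arrives at a barrier of 38.4 kcal/mol. The blind forecast of 29.0 kcal/mol for the barrier ended up 9.4 kcal/mol too low. One initial conformer lies behind the barrier.

How are the three reacting atoms arranged? The computed structure has N4-C1-Cl5 at 173° at the transition state.

How much bonding does C1 show on each side? Wiberg bond orders and charges stem from GFN2-xTB. Here the calculation places N4-C1 with a bond order of 0.40 in the transition structure beside C1-Cl5 with a bond order of 0.45.

Where does the charge stand between the partners? The substrate has given up charge at the transition state, and the chloroacetamide has taken up charge at the transition state.

Now the bond to chlorine. The computed structures have C1-Cl5 at 1.79 Å in the path's first minimum and a C1-Cl5 distance of 2.37 Å at the transition state. The guess of 2.30 Å for C1-Cl5 lay 0.07 Å too short.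

What remains is the new bond, which shows N4-C1 at 1.47 Å at the end of the path and an N4-C1 distance of 1.94 Å in the transition structure. The forecast of 1.98 Å for N4-C1 proved 0.04 Å too long. The potential imitates ωB97M-V/def2-TZVPD.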